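`CC(C)[Se:3]C.FC(F)(F)[C:6](=[O:5])[O:9][OH:4]`

Trust nothing that is not drawn. Selenium Se3 in `C[Se]C(C)C` carries two carbon groups, a methyl group and an isopropyl group. The second molecule, `[O:5]=[C:6]([O:9][OH:4])C(F)(F)F`, has a trifluoromethyl group on C6. C6 also holds O5, drawn as a carbonyl oxygen, and O9, drawn with a single bond. O9 is joined to O4, and O4 bears H4, so the chain runs from C6 through O9 and O4 to H4. Written with labels, the step is `CC(C)[Se:3]C.FC(F)(F)[C:6](=[O:5])[O:9][OH:4]>>CC(C)[Se@:3](C)=[O:4].FC(F)(F)[C:6]([OH:5])=[O:9]`.

The step drawn here, read from left to right, is an oxidation of a selenide to the selenoxide by a peracid.

Compare the two sides atom by atom. Se3 holds O4 on the right, so Se3-O4 forms. The former H4 sits on O5 on the right, so H4-O5 forms and O4-H4 breaks. O4 stands apart from O9 on the right, so O4-O9 breaks. Also on the right, O9-C6 rises to a double bond and C6-O5 drops to a single bond. Neither distance nor order nor height can be read from a drawing, so the calculation has to speak.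

Two conventions are needed. Here the level is B3LYP-D3(BJ)/def2-SVP in the gas phase, energies are told in electronic energy and a barrier is measured from the complex of the two partners, save where something else is named. By bond order is meant the Wiberg bond order in the IAO basis, by charge the IAO charge.

Take O4 between its neighbours. How far is it from Se3, and how long is O4-O9? The point at 1% of the stretch of the path in which the bonds change has an electronic energy at B3LYP-D3(BJ)/def2-SVP in the gas phase of 7.2 kcal/mol above the complex of the two partners, with 2.66 Å for Se3-O4 (bond order 0.15), 1.95 Å for H4-O5 (0.05), 0.98 Å for O4-H4 (0.78), 1.53 Å for O4-O9 (0.82).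

Where, then, does the transition state lie? The transition state comes at 10% of the stretch of the path in which the bonds change. How high is it? The calculation gives a 7.6 kcal/mol barrier in electronic energy above the complex of the two partners at B3LYP-D3(BJ)/def2-SVP in the gas phase. Beside it stands a 12.0 kcal/mol barrier in electronic energy above the complex of the two partners at ωB97M-V/def2-TZVP//B3LYP-D3(BJ)/def2-SVP in the gas phase.

How far have the bonds moved at that saddle point? At the transition state the four forming and breaking bonds stand, on average, at 11% of their change in bond order; under 40% counts as early and over 60% as late, so it is early; the per cent of the stretch measures something else, the place on the way. Which stands further along there, O4-O9 or O4-H4? At the transition state, O4-O9 is further along than O4-H4. And Se3-O4 against O4-H4? At the transition state, Se3-O4 is further along than O4-H4.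

Do the bonds change together or one after the other? Along the path O4-O9 changes before O4-H4. Does H4-O5 trail Se3-O4? Along the path H4-O5 lags behind Se3-O4. Where does O4-O9 reach the middle of its change? O4-O9 reaches half of its change at 26% of the stretch of the path in which the bonds change. And Se3-O4? Se3-O4 reaches half of its change at 35% of that stretch.

Where do Se3-O4, O4-O9 and H4-O5 stand further on? The point at 52% of the stretch of the path in which the bonds change has an electronic energy at B3LYP-D3(BJ)/def2-SVP in the gas phase of 3.3 kcal/mol below the complex of the two partners, with 2.02 Å for Se3-O4 (bond order 0.75), 1.84 Å for H4-O5 (0.11), 1.01 Å for O4-H4 (0.74), 2.14 Å for O4-O9 (0.20). The path goes on beyond the point at 52% of that stretch: the energy there is still 39.3 kcal/mol above the minimum at the product end of the path. The calculation finds a reaction energy of -42.6 kcal/mol in electronic energy between the minima at the two ends of the path at B3LYP-D3(BJ)/def2-SVP in the gas phase.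

Do O4-H4 and H4-O5 part company? Along the path H4-O5 and O4-H4 change together. Where does each reach the middle of its change? H4-O5 reaches half of its change at 91% of the stretch of the path in which the bonds change, and O4-H4 reaches half of its change at 94% of that stretch.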